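`Cl[C:5]1=[CH:6][CH:3]=[CH:4]C1.COC(=O)[C:1](F)=[CH2:8]`

Six atoms carry every change in this step: C5, C6, C3 and C4 of the diene `ClC1=CC=CC1`, and C1 and C8 of the alkene `C=C(F)C(=O)OC`. At the saddle point these reacting atoms form a ring of six, endo, with the diene s-cis. The whole step is `Cl[C:5]1=[CH:6][CH:3]=[CH:4]C1.COC(=O)[C:1](F)=[CH2:8]>>COC(=O)[C@@:1]1(F)[C@:5]2(Cl)C[C@@H:4]([CH:3]=[CH:6]2)[CH2:8]1`.

What happens within that set of atoms? C5-C1 forms and C4-C8 forms. C6-C3 rises to a double bond. C5-C6 drops to a single bond, C3-C4 drops to a single bond, and C1-C8 drops to a single bond. C5 bears the chlorine atom; C1 bears the fluorine atom and the ester group; C8 is a methylene end. The product is the bicyclic `COC(=O)[C@]1(F)C[C@@H]2C=C[C@@]1(Cl)C2`.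

On which structures do the energies stand? The saddle point and the minima on both sides were optimised once, and every other level is a single point on those structures. As for the convention, the level is B3LYP-D3(BJ)/def2-SVP in the gas phase and the energies are given in electronic energy, unless something else is named; a barrier is counted from the separated molecules.

How high is the barrier at the level of the geometries? The optimisation itself yields a 7.5 kcal/mol barrier in electronic energy above the separated molecules at B3LYP-D3(BJ)/def2-SVP in the gas phase.

What do the other levels make of the same saddle point? The next one to ask has a 5.4 kcal/mol barrier in electronic energy above the separated molecules at PBE0-D3(BJ)/def2-SVP//B3LYP-D3(BJ)/def2-SVP in the gas phase. Then comes an 11.4 kcal/mol barrier in electronic energy above the separated molecules at M06-2X/6-311+G(d,p)//B3LYP-D3(BJ)/def2-SVP in the gas phase. The last pair of levels shares a name and differs in basis set. One of the pair has a 12.6 kcal/mol barrier in electronic energy above the separated molecules at ωB97X-D/def2-SVP//B3LYP-D3(BJ)/def2-SVP in the gas phase. Its companion has a 14.8 kcal/mol barrier in electronic energy above the separated molecules at ωB97X-D/6-311+G(d,p)//B3LYP-D3(BJ)/def2-SVP in the gas phase.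

How does the product side stand against the starting molecules? At the level of the geometries the calculation finds a reaction energy in electronic energy between the separate, relaxed molecules of the two sides at B3LYP-D3(BJ)/def2-SVP in the gas phase that comes to -28.3 kcal/mol. Taken in the same order, the single points give a reaction energy in electronic energy between the separate, relaxed molecules of the two sides at PBE0-D3(BJ)/def2-SVP//B3LYP-D3(BJ)/def2-SVP in the gas phase that comes to -37.4 kcal/mol. After it stands a reaction energy in electronic energy between the separate, relaxed molecules of the two sides at M06-2X/6-311+G(d,p)//B3LYP-D3(BJ)/def2-SVP in the gas phase that comes to -31.5 kcal/mol. The pair then has a reaction energy in electronic energy between the separate, relaxed molecules of the two sides at ωB97X-D/def2-SVP//B3LYP-D3(BJ)/def2-SVP in the gas phase that comes to -34.0 kcal/mol. Its other member has a reaction energy in electronic energy between the separate, relaxed molecules of the two sides at ωB97X-D/6-311+G(d,p)//B3LYP-D3(BJ)/def2-SVP in the gas phase that comes to -30.4 kcal/mol.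

By how much, and which way, does each barrier differ from that of the geometries' own level? In electronic energy in the gas phase, the change from B3LYP-D3(BJ)/def2-SVP to PBE0-D3(BJ)/def2-SVP//B3LYP-D3(BJ)/def2-SVP lowers the barrier, counted from the separated molecules, by 2.1 kcal/mol. In electronic energy in the gas phase, the change from B3LYP-D3(BJ)/def2-SVP to M06-2X/6-311+G(d,p)//B3LYP-D3(BJ)/def2-SVP raises the barrier, counted from the separated molecules, by 3.9 kcal/mol. In electronic energy in the gas phase, the change from B3LYP-D3(BJ)/def2-SVP to ωB97X-D/def2-SVP//B3LYP-D3(BJ)/def2-SVP raises the barrier, counted from the separated molecules, by 5.1 kcal/mol. In electronic energy in the gas phase, the change from B3LYP-D3(BJ)/def2-SVP to ωB97X-D/6-311+G(d,p)//B3LYP-D3(BJ)/def2-SVP raises the barrier, counted from the separated molecules, by 7.3 kcal/mol.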